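Problem as set: take the fragmentation `C=[CH:2][CH2:5][CH:8](N)[CH:3]=O>>N[CH:8]=[CH2:5].C=[CH:2][CH:3]=O`, in which one open-chain amino aldehyde gives two molecules. How high is the barrier, and where does the transition state stand between the two sides? Energies are given in electronic energy at B3LYP-D3/TZVP in the gas phase, unless something else is named, and a barrier is counted from the reactant as the data set optimised it on its own. The RGD1 data set reports no path followed from this saddle point at a DFT level; it assigned the saddle point to this reaction with a trained classifier; the energies, at B3LYP-D3/TZVP, are the set's own, and the bond orders and charges are ours, at B3LYP-D3(BJ)/def2-SVP on the set's geometries.

Solution, beginning with the drawn structures. In the reactant `C=[CH:2][CH2:5][CH:8](N)[CH:3]=O`, C8 carries the amino group and the formyl carbon C3, and it is joined through the methylene C5 to the vinyl carbon C2. In the products the formyl carbon sits on the vinyl group, giving `C=[CH:2][CH:3]=O`, and what remains is `[CH2:5]=[CH:8]N`. Reading the bonds off: C3-C2 forms, C8-C3 breaks, C5-C2 breaks, and C8-C5 rises to a double bond. The four reacting carbons make a ring of four atoms at the saddle point, so the question is what a four-membered exchange of this kind costs and what it looks like.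

What would one guess from the structures alone? The forecaster reasoned that a four-centre shift of this kind is electronically disfavoured, so that the transition state should be strongly stretched. It thought that the amino group on C8 could support C8 as C8-C3 lengthens, and that this should let C8-C3 break ahead of the others. The forecaster pictured the formyl carbon as able to carry some negative charge, so that C8-C3 would be well broken while C3-C2 would be long and weakly formed. For the barrier, the forecaster argued that the disfavoured exchange should make it very high, and that the substituents would take something off it.

Now the geometry of the four-membered ring. The calculation gives 1.67 Å for C3-C2 and 1.72 Å for C8-C3 and 1.94 Å for C5-C2 at the transition state. On the forming bond: the forecast of 2.25 Å for C3-C2 is 0.58 Å longer than the calculated value. On the breaking bond to the formyl carbon: the forecast of 2.05 Å for C8-C3 is 0.33 Å longer than the calculated value.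

Next question: how far has each bond changed at the saddle point? For that I need a convention: bond orders are Wiberg bond orders in the IAO basis and charges are IAO charges, at B3LYP-D3(BJ)/def2-SVP on the data set's geometries. The calculation gives C3-C2 with a bond order of 0.73 at the transition state, C8-C3 with a bond order of 0.67 and C5-C2 with a bond order of 0.46. The bond that becomes the double bond of the enamine appears as C8-C5 with a bond order of 1.13. In shares of the whole change: C3-C2 has made 68% of its change in bond order, and C8-C3 has made 30% of its change in bond order. For the third bond, C5-C2 has made 55% of its change in bond order. Comparing the formyl carbon's two bonds, C3-C2 is further along than C8-C3 at the transition state. The guess that C8-C3 would break ahead of the others does not hold: it lags behind both C3-C2 and C5-C2. The calculation also gives a synchronicity of 0.79 at the transition state. As an overall position, on average the three forming and breaking bonds stand at 51% of their change in bond order at the transition state, and the transition state is central.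

A quick look at polarity in the ring, because the forecast leaned on it. The calculation puts C3 with a charge of 0.19 e at the transition state and C8 with a charge of -0.06 e.

Last, the energies. For the forward direction the calculation gives a barrier of 83.7 kcal/mol in electronic energy at B3LYP-D3/TZVP in the gas phase (above the reactant as the data set optimised it on its own). On the barrier height: the blind forecast of 62.0 kcal/mol for the barrier in electronic energy at B3LYP-D3/TZVP in the gas phase (above the reactant as the data set optimised it on its own) lies 21.7 kcal/mol under the calculated value. For the two sides against each other, the calculation gives a reaction energy in electronic energy at B3LYP-D3/TZVP in the gas phase (between the molecules of the two sides, each as the data set optimised it on its own) that comes to 14.5 kcal/mol. For the back reaction of the two products it gives a reverse barrier in electronic energy at B3LYP-D3/TZVP in the gas phase (above the separate products, each as the data set optimised it on its own) that comes to 69.2 kcal/mol.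

In short: a barrier of 83.7 kcal/mol in electronic energy at B3LYP-D3/TZVP in the gas phase (above the reactant as the data set optimised it on its own); a central transition state.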